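Take a pencil and draw along with me. Which groups sit on the reacting atoms? Start with the dipole, `[CH2:6]=[NH+:1][CH2-:8]`. Its middle atom, N1, carries one hydrogen and a formal positive charge. On one side stands C6, a methylene end joined to N1 by a double bond. On the other side stands C8, a methylene end with a formal negative charge. Now the alkene, `C[C:4](C)=[CH:9]C1CCC1`. Its double bond runs between C4 and C9, and the two ends are dressed differently: C4 carries two methyl groups, while C9 carries one hydrogen and a cyclobutyl group.

Here is the whole step as drawn: `[CH2:6]=[NH+:1][CH2-:8].C[C:4](C)=[CH:9]C1CCC1>>C[C:4]1(C)[CH2:6][NH:1][CH2:8][C@@H:9]1C1CCC1`

As drawn, from left to right, this step is a 1,3-dipolar cycloaddition of an azomethine ylide to an alkene.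

What must change? Compare the two sides of the drawing. C6-C4 forms and C8-C9 forms, so a ring closes. That ring holds C4, C6, N1, C8 and C9, five atoms in all. C6-N1 drops to a single bond, and C4-C9 drops to a single bond. The formal charges on N1 and C8 are gone on the right-hand side, and N1 keeps its hydrogen. The two methyl groups stay on C4, and the cyclobutyl group stays on C9. The path you are about to follow is the endo one, with the cyclobutyl group as the reference group.

The drawing leaves the path itself open, and that is what we walk through now. For the numbers, energies are given in electronic energy at B3LYP-D3(BJ)/def2-SVP in the gas phase and a barrier is counted from the complex of the two partners, unless something else is named. For the bonds, the bond orders are of Wiberg's kind, in the IAO basis and the charges are IAO charges.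

Where does the transition state lie? The transition state lies at 39% of the stretch of the path in which the bonds change. Put your finger on C6-C4 and C8-C9 at that saddle point: the point at 39% of the stretch of the path in which the bonds change has an electronic energy at B3LYP-D3(BJ)/def2-SVP in the gas phase of 8.9 kcal/mol above the complex of the two partners, with 2.48 Å for C6-C4 (bond order 0.24), 2.48 Å for C8-C9 (0.24).

How high is the climb, then? The step has an 8.9 kcal/mol barrier above the complex of the two partners, in electronic energy at B3LYP-D3(BJ)/def2-SVP in the gas phase. Beside it stands a 9.5 kcal/mol barrier above the complex of the two partners, in electronic energy at ωB97M-V/def2-TZVP//B3LYP-D3(BJ)/def2-SVP in the gas phase.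

How far have the new bonds come at the saddle point? Early or late is judged here by the bond orders: on average the two forming bonds have come 25% of their way at the transition state (early under 40%, late over 60%), which makes it early; the place on the way, in per cent of the stretch, is a second measure.

Which of the two has come further there? At the transition state, C8-C9 and C6-C4 are about equally far along.

And along the path, do C6-C4 and C8-C9 change together or one after the other? Along the path C6-C4 and C8-C9 change together. The path runs in one stage.

Stay with C6-C4 and C8-C9 for one more look: the point at 99% of the stretch of the path in which the bonds change has an electronic energy at B3LYP-D3(BJ)/def2-SVP in the gas phase of 42.3 kcal/mol below the complex of the two partners, with 1.70 Å for C6-C4 (bond order 0.91), 1.72 Å for C8-C9 (0.92).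

The point at 99% of that stretch is not the path's end: its energy stands 11.1 kcal/mol above the minimum at the product end of the path. The step has a reaction energy of -53.4 kcal/mol between the minima at the two ends of the path, in electronic energy at B3LYP-D3(BJ)/def2-SVP in the gas phase. With the geometries unchanged, a better level, ωB97M-V/def2-TZVP, gives this step a reaction energy of -63.5 kcal/mol.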